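Start with the groups on the reacting atoms of this step, as drawn: `O[CH:6]=[O:3].CC(C)[CH3:9]>>CC(C)[CH2:9][CH:6](O)[OH:3]`. The steps classed with this one are steps that start from two molecules, taken from a public data set and computed anew; they share one pattern of bonds with it: a carbon-carbon bond forms, a hydrogen-oxygen bond forms, a carbon-hydrogen bond breaks and a carbon-oxygen double bond becomes a single bond. The sorting looks at the changing bonds and at which of them share an atom, at nothing beyond in the molecules; the members hold up to 10 non-hydrogen atoms. What sits at C6? This is the carbon of formic acid, `[O:3]=[CH:6]O`, and it carries a hydrogen, a hydroxyl group and the doubly bonded O3. The bond C6-O3 is the carbonyl double bond of the acid. And what sits at C9? This is one of the three methyl carbons of isobutane, `CC(C)[CH3:9]`: it carries three hydrogens, H9 among them, and it is joined to the branching carbon, which bears the two other methyl groups and one hydrogen. Which bonds change, then? C6-C9 forms, and this joins the acid carbon to the methyl carbon. O3-H9 forms as well, C9-H9 breaks, and C6-O3 drops to a single bond. What do these atoms look like at the saddle point? There C6, C9, H9 and O3 form a ring of four atoms. And what is new in the product, `CC(C)[CH2:9][CH:6](O)[OH:3]`? C6 now bears C9, a hydrogen and two hydroxyl groups, one of them O3 with the former H9, and C9 has become a methylene carbon. B3LYP-D3(BJ)/def2-SVP, gas phase, for energies, geometries and harmonic frequencies alike; in this class two molecules meet at the saddle point, and both barriers count from the separated molecules. A barrier with zero-point energy is the electronic barrier plus the change in the energy that vibrations retain at absolute zero. The electronic barrier of this step, 78.0 kcal/mol, becomes 76.0 kcal/mol with zero-point energy: the correction amounts to -2.0 kcal/mol. -2.0 kcal/mol is the median correction over 86 of the class's steps, and -2.9 kcal/mol to -1.0 kcal/mol holds four in five of them; the step told here lies inside that range. To estimate a further step of this class, take 2.0 kcal/mol off its electronic barrier and expect to be within 1.0 kcal/mol, as for at least four in five counted steps. Here: 78.0 kcal/mol less 2.0 kcal/mol leaves 76.0 kcal/mol, against 76.0 kcal/mol computed: 0.0 kcal/mol apart, inside the margin.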